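Where on the path from the two molecules to the ring does the transition state of this step lie, and how high is it?

The step as drawn is `Fc1ccc([C:7]#[N+:9][CH2-:2])cc1.C[C:3](C(F)(F)F)=[O:5]>>C[C@@:3]1(C(F)(F)F)[C:7](c2ccc(F)cc2)=[N:9][CH2:2][O:5]1`. As drawn, from left to right, this step is a 1,3-dipolar cycloaddition of a nitrile ylide to a carbonyl group. Partner A is `[CH2-:2][N+:9]#[C:7]c1ccc(F)cc1`, which bears C2, C7 and N9, and partner B is `C[C:3](=[O:5])C(F)(F)F`, which bears C3 and O5.

Start with the structures. In partner A, C7 bears the fluorophenyl ring, N9 stands between C7 and C2, and the drawing puts a formal positive charge on N9 and a formal negative charge on the methylene end, C2. In partner B, C3 bears a methyl group and a trifluoromethyl group and is double-bonded to O5. Two bonds form, C7-C3 and C2-O5, and none breaks. C3-O5 drops to a single bond, and C7-N9 drops from a triple to a double bond. The product ring holds five atoms: C3, C7, N9, C2 and O5.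

Several matters stay open here. Which of the two new bonds has come further at the transition state? Which partner gives electrons? What does it cost to bend each partner into shape?

The geometry comes first. The optimised saddle point has a single imaginary frequency of 202i cm-1 and shows 2.18 Å for C7-C3 and 2.37 Å for C2-O5 at the transition state. The path ends with C7-C3 measuring 1.55 Å at the product end of the path and C2-O5 measuring 1.43 Å.

For the progress of each bond, note that by bond order is meant the Wiberg bond order in the IAO basis, by charge the IAO charge, at B3LYP-D3(BJ)/def2-SVP. Here the bond order of C7-C3 at the transition state, 0.34, is larger than that of C2-O5, 0.16. C7-C3 is further along than C2-O5 at the transition state. C7-C3 has covered 30% of the way to its product bond order at the transition state, and C2-O5 has covered 14% of the way to its product bond order. What of C3-O5 and C2-N9? The same structure has a bond order of 1.59 for C3-O5 and a bond order of 1.61 for C2-N9. This places the saddle point on the path: on average the two forming bonds stand at 22% of their change in bond order, and this is an early transition state.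

Now for the electrons. Between the frontier orbitals, the gap from the HOMO of partner B to the LUMO of partner A at B3LYP-D3(BJ)/def2-SVP, 6.3 eV, is larger than the gap from the HOMO of partner A to the LUMO of partner B at B3LYP-D3(BJ)/def2-SVP, 3.9 eV. The methylene end of partner A shows C2 with a charge of -0.23 e at the reactant end of the path, then C2 with a charge of -0.11 e at the transition state. The oxygen of partner B shows O5 with a charge of -0.40 e at the reactant end of the path, then O5 with a charge of -0.48 e at the transition state.

The energies come next, and unless something else is named, an energy here is an electronic energy at PBE0-D3(BJ)/def2-SVP on geometries from B3LYP-D3(BJ)/def2-SVP in the gas phase, and a barrier is counted from the separated molecules. What does bending the partners cost? Here the electronic distortion energy of partner B at B3LYP-D3(BJ)/def2-SVP in the gas phase, 10.4 kcal/mol, is larger than that of partner A, 9.0 kcal/mol. The saddle point also carries an electronic interaction energy of -27.3 kcal/mol between the two distorted partners at the transition state at B3LYP-D3(BJ)/def2-SVP in the gas phase.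

How high, then, is the transition state? The calculation gives a barrier in electronic energy above the separated molecules at PBE0-D3(BJ)/def2-SVP//B3LYP-D3(BJ)/def2-SVP in the gas phase that comes to -8.6 kcal/mol. Beside it stands a barrier in electronic energy above the complex of the two partners at PBE0-D3(BJ)/def2-SVP//B3LYP-D3(BJ)/def2-SVP in the gas phase that comes to 0.6 kcal/mol. The depth of the complex is no sharp number here: in a double-zeta basis close partners borrow each other's basis functions, and that lowers both the complex and the transition state by a few kcal/mol against the separated molecules.

Where does the step end? It closes with a -67.8 kcal/mol reaction energy in electronic energy between the separate, relaxed molecules of the two sides at PBE0-D3(BJ)/def2-SVP//B3LYP-D3(BJ)/def2-SVP in the gas phase.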